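`COc1ccc([C@:1]2(C)[CH:9]=[CH:2][O:3]2)cc1`

The bonds to be changed are O3-C1, O3-C2, C9-C1 and C2-C9, and all four stand in the reaction `COc1ccc([C@:1]2(C)[CH:9]=[CH:2][O:3]2)cc1>>COc1ccc(/[C:1](C)=[CH:9]/[CH:2]=[O:3])cc1`. The reactant holds a four-membered ring of three carbons and one oxygen, and beyond that ring a benzene ring with a methoxy group. Going round the small ring, the atoms are C1, C9, C2 and O3, and O3 closes back onto C1. C9 and C2 are joined by a double bond, and O3 is an ether oxygen between C2 and C1. The product has no small ring: it is an open chain in which C1 is doubly bonded to C9, C9 singly bonded to C2, and C2 doubly bonded to O3, which makes it an unsaturated aldehyde. As drawn, from left to right, this step is a four-electron ring opening of a 2H-oxete. Read from left to right, O3-C1 breaks, and it is the one bond lost outright. No bond forms between atoms that were unbonded in the reactant. O3-C2 rises to a double bond, which turns the ring oxygen into the carbonyl oxygen of the aldehyde. C9-C1 rises to a double bond, and C2-C9 drops to a single bond, so the carbon-carbon double bond of the ring moves by one position along the chain. All of this belongs to the same step, and the chain C1, C9, C2 stays connected from reactant to product. The groups on these atoms are unevenly placed. C1 carries no hydrogen: beyond its two ring bonds it bears a methyl group and a para-methoxyphenyl group, whose ring carbon is bonded directly to C1. As drawn, C1 is a stereocentre in the reactant with a defined configuration; in the product it is an alkene carbon with the same two groups, and the stereocentre is gone. The breaking bond O3-C1 therefore runs from this substituted carbon to the oxygen on C2. The methyl group and the aryl ring carry no labels, and none of their own bonds changes. C9 and C2 each bear one hydrogen and no other group on both sides of the reaction. C2 ends as the aldehyde carbon, and C9 as the alkene carbon next to it. Energies are electronic, at B3LYP-D3(BJ)/def2-SVP in the gas phase, counted from the minimum at the reactant end of the path; how far a bond has come means the share made of its change in Wiberg bond order between the path's two ends. The barrier comes to 16.8 kcal/mol, the reaction energy to -30.6 kcal/mol. The saddle point has O3-C1 at 2.07 Å (bond order 0.41). The 209 steps of its class, computed alike, have a median of 48% for how far the breaking bond has come at the saddle point, and eight of ten lie between 45% and 57%; here it is 59%: this step lies over the upper end of that span. Of these steps the half with a reaction energy of -27.6 kcal/mol or under has its saddle points at a median of 48%, the other half at 50%: 2 points apart, the more downhill half the less far along, but step by step the tie is weak (a correlation of +0.23 between reaction energy and progress; under +0.50): in this class the two halves do not part clearly; this step is of the more downhill half. Three classes, computed alike and ordered by their median reaction energies, each with that median and, behind it, the median of how far the bonds have come at its saddle points: 223 steps of the kind a 1,3-dipolar cycloaddition of a nitrone to an alkyne: -43.3 kcal/mol, 31%; this step's own class, 209 steps: -27.6 kcal/mol, 48%; 44 steps of the kind a loss of carbon dioxide from a 1,3,4-oxathiazol-2-one to a nitrile sulfide: +8.6 kcal/mol, 62%. A next step of this step's class has 9 points to allow for around the class's median: eight of ten or more of its steps keep within that.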